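`CS[C:2](=[S:8])[O:6][C@@H:1](C(C)(C)C)[CH2:3][N+](=O)[O-]>>CS[C:2]([SH:8])=[O:6].CC(C)(C)/[CH:1]=[CH:3]\[N+](=O)[O-]`

`CS[C:2](=[S:8])[O:6][C@H:1](C(F)(F)F)[CH2:3][N+](=O)[O-]>>CS[C:2]([SH:8])=[O:6].O=[N+]([O-])/[CH:3]=[CH:1]\C(F)(F)F`

Each of the two reactions drawn here, read from left to right, is a Chugaev elimination.

One group is swapped between the two structures: the group on C1 is tert-butyl in the tert-butyl member and trifluoromethyl in the trifluoromethyl member. Each reactant is a xanthate ester: C2 carries a methylthio group, a double bond to S8 and a single bond to O6, and O6 links it to C1. C1 bears a hydrogen, the varied group and C3; C3 is a methylene carbon with a nitro group, and H3 is one of its two hydrogens. In both reactions H3-S8 forms, while H3-C3 and C1-O6 break. C3-C1 rises to a double bond, O6-C2 rises to a double bond, and C2-S8 drops to a single bond. At the transition state the reacting atoms S8, C2, O6, C1, C3 and H3 form a ring of six atoms. The varied group stands directly on C1, a reacting atom: C1 is one end of the breaking bond to O6 and one end of the new double bond to C3. Two products leave each reaction: a nitroalkene with the varied group on C1 and the nitro group on C3, and a dithiocarbonate in which C2 holds the methylthio group, a double bond to O6 and S8 bearing the former H3.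

The level B3LYP-D3(BJ)/def2-SVP and the gas phase apply to every barrier here; gaps of 1.0 kcal/mol or less are left uncalled; no structure is optimised anew for the other kind of energy: geometries and harmonic frequencies are those of B3LYP-D3(BJ)/def2-SVP; both members' barriers are counted from the reactant at its lowest located minimum; a free energy here means 298.15 K and an ideal gas at 1 atm for every molecule.

In electronic energy the calculation gives 40.5 kcal/mol for the tert-butyl member and 42.2 kcal/mol for the trifluoromethyl member; between the two lies a gap of 1.7 kcal/mol, the tert-butyl member being the lower.

The tert-butyl member's barrier stands at 34.2 kcal/mol and the trifluoromethyl member's at 37.2 kcal/mol in free energy; the tert-butyl member's is the lower by 3.0 kcal/mol.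

Going from electronic energy to free energy, the barrier of the tert-butyl member moves by -6.3 kcal/mol, that of the trifluoromethyl member by -5.0 kcal/mol; the gap between the two, counted as the trifluoromethyl member's barrier less the tert-butyl member's, changes from +1.7 kcal/mol to +3.0 kcal/mol, by 1.3 kcal/mol.

Over 119 counted pairs, made of 134 reactions of this class, the sizes of the moves have these medians: 5.3 kcal/mol for a barrier, 0.7 kcal/mol for a gap; for eight of ten gaps the move is 1.5 kcal/mol or less; of the 86 pairs whose gap is called in electronic energy, the order in free energy is the same in 69, the reverse in none and too close to call in 17; this pair is one of those counted.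

Where a further pair of the class comes in, the gap in electronic energy stands for the gap in free energy, give or take 1.5 kcal/mol in eight cases of ten; a single barrier is another matter: its median move, 5.3 kcal/mol, is at least twice the gap's, 0.7 kcal/mol; how true the harmonic treatment is lies outside these numbers.

With 1.3 kcal/mol, the move of this pair's gap lies within the allowance of 1.5 kcal/mol; and the order stands: the lower barrier is the tert-butyl member's in electronic energy and in free energy.

How often such an estimate holds was counted on some computed cases of the class; for further cases it may hold less often.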